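For the step `CC[C:1]#[N+:3][O-:6].CS[C:9](C)=[CH2:8]>>CC[C:1]1=[N:3][O:6][CH2:8][C@@:9]1(C)SC`, what is the barrier, from which starting point is it counted, and what happens to the number when the level of theory and the medium change?

The bonds to be made are C1-C9 and O6-C8, and the drawing shows no link between two atoms cut outright. C1 is the carbon of `CC[C:1]#[N+:3][O-:6]` that bears the ethyl group, and O6 is the oxygen at the far end of that three-atom unit. In `[CH2:8]=[C:9](C)SC`, C9 carries the methyl group and the methylthio group, and C8 is the methylene end. C9-C8 drops to a single bond. C1-N3 is drawn triple on the left and double on the right. N3-O6 is drawn single on both sides of the arrow, and the formal charges on N3 and O6 are gone in the product. C1, N3, O6, C8 and C9 now close a ring of five atoms.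

The step drawn here, read from left to right, is a 1,3-dipolar cycloaddition of a nitrile oxide to an alkene.

How high does the path climb on the way to this ring? Which zero does that height stand on? And how far does the number move with the level and with a surrounding medium?

Unless something else is named, an energy here is an electronic energy at ωB97M-V/def2-TZVP on geometries from B3LYP-D3(BJ)/def2-SVP in the gas phase and a barrier is counted from the separated molecules. For this step the calculation finds a barrier that comes to 17.9 kcal/mol above the separated molecules, in electronic energy at ωB97M-V/def2-TZVP//B3LYP-D3(BJ)/def2-SVP in the gas phase.

The separated molecules are one starting point, and the complex of the two partners is another. Counted from that complex, the same saddle point has a barrier that comes to 23.6 kcal/mol above the complex of the two partners, in electronic energy at ωB97M-V/def2-TZVP//B3LYP-D3(BJ)/def2-SVP in the gas phase.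

The two zeros can also be set side by side at the level of the geometries. Counted from the complex of the two partners the barrier in electronic energy at B3LYP-D3(BJ)/def2-SVP in the gas phase is 8.2 kcal/mol higher than counted from the separated molecules. Keep basis-set superposition in mind: with a double-zeta basis, partners that sit close use each other's basis functions, so the complex and the saddle point both come out a few kcal/mol too low relative to the separated molecules.

Now the level of theory changes while the structures stay as they are. One set of structures, the saddle point and the minima on both sides as optimised at B3LYP-D3(BJ)/def2-SVP, gives a barrier in electronic energy above the separated molecules in the gas phase of 12.6 kcal/mol at B3LYP-D3(BJ)/def2-SVP, 16.7 kcal/mol at M06-2X/6-31G(d), 18.3 kcal/mol at ωB97X-D/6-311+G(d,p) and 17.9 kcal/mol at ωB97M-V/def2-TZVP.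

Each shift can also be stated against the level of the geometries. From B3LYP-D3(BJ)/def2-SVP to M06-2X/6-31G(d)//B3LYP-D3(BJ)/def2-SVP the barrier, counted from the separated molecules, rises by 4.1 kcal/mol; both barriers are in electronic energy in the gas phase. From B3LYP-D3(BJ)/def2-SVP to ωB97X-D/6-311+G(d,p)//B3LYP-D3(BJ)/def2-SVP the barrier, counted from the separated molecules, rises by 5.7 kcal/mol; both barriers are in electronic energy in the gas phase.

A continuum medium comes last, first the polar nitrile solvent and then the aromatic one. Going from the gas phase to a conductor-like polarizable continuum model of acetonitrile at B3LYP-D3(BJ)/def2-SVP, in electronic energy, raises the barrier, counted from the separated molecules, by 2.5 kcal/mol. Going from the gas phase to the SMD (solvation model based on density) continuum model of acetonitrile at B3LYP-D3(BJ)/def2-SVP, in electronic energy, raises the barrier, counted from the separated molecules, by 2.6 kcal/mol. Going from the gas phase to a conductor-like polarizable continuum model of toluene at B3LYP-D3(BJ)/def2-SVP, in electronic energy, raises the barrier, counted from the separated molecules, by 1.3 kcal/mol. Going from the gas phase to the SMD (solvation model based on density) continuum model of toluene at B3LYP-D3(BJ)/def2-SVP, in electronic energy, raises the barrier, counted from the separated molecules, by 2.1 kcal/mol.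

Where does the step lead once the ring has closed?

The step has a -33.7 kcal/mol reaction energy between the minima at the two ends of the path, in electronic energy at B3LYP-D3(BJ)/def2-SVP in the gas phase. The path shows a -41.2 kcal/mol reaction energy between the minima at the two ends of the path, in electronic energy at ωB97M-V/def2-TZVP//B3LYP-D3(BJ)/def2-SVP in the gas phase.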